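Let me look at what is drawn. `Cc1cc(CC(C)C)c[c:6]([N:2]=[N+:7]=[N-:9])[n:8]1>>Cc1cc(CC(C)C)c[c:6]2[n:2][n:7][n:9][n:8]12` The azide group sits on C6. Right next to C6 stands the ring nitrogen N8. The other carbon beside N8 carries a methyl group, and the carbon across the ring from N8 carries an isobutyl group. Along the azide chain I read N2 on C6, then N7, then the end atom N9. The bond that has to form is N8-N9. The product carries a five-membered ring fused to the six-membered ring.

The step drawn here, read from left to right, is an azide-tetrazole ring closure.

I take the saddle point and the minima on both sides as optimised at B3LYP-D3(BJ)/def2-SVP. Every other level is a single point on those geometries. Two questions are open. How far does the barrier differ from level to level? And what does the reaction energy come to at each level? From here on, energies are given in electronic energy at B3LYP-D3(BJ)/def2-SVP in the gas phase and a barrier is counted from the minimum at the reactant end of the path, unless something else is named.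

I go through the levels name by name, shifts before barriers. I open with the two levels that carry the functional name of the geometry's own level.

From B3LYP-D3(BJ)/def2-SVP to B3LYP/6-31G(d)//B3LYP-D3(BJ)/def2-SVP the barrier, counted from the minimum at the reactant end of the path, falls by 1.8 kcal/mol (this shift includes the effect of dropping the dispersion correction); both barriers are in electronic energy in the gas phase.

Staying with that name, I take the second basis set.

From B3LYP-D3(BJ)/def2-SVP to B3LYP-D3(BJ)/def2-TZVP//B3LYP-D3(BJ)/def2-SVP the barrier, counted from the minimum at the reactant end of the path, moves by 0.1 kcal/mol: the two values count as about the same; both barriers are in electronic energy in the gas phase.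

I change the name now, to the one with two basis sets on my list.

From B3LYP-D3(BJ)/def2-SVP to M06-2X/6-311+G(d,p)//B3LYP-D3(BJ)/def2-SVP the barrier, counted from the minimum at the reactant end of the path, rises by 2.2 kcal/mol; both barriers are in electronic energy in the gas phase.

Its second basis set is next.

From B3LYP-D3(BJ)/def2-SVP to M06-2X/6-31G(d)//B3LYP-D3(BJ)/def2-SVP the barrier, counted from the minimum at the reactant end of the path, moves by 0.8 kcal/mol: the two values count as about the same; both barriers are in electronic energy in the gas phase.

One name remains.

From B3LYP-D3(BJ)/def2-SVP to PBE0-D3(BJ)/def2-SVP//B3LYP-D3(BJ)/def2-SVP the barrier, counted from the minimum at the reactant end of the path, moves by 0.3 kcal/mol: the two values count as about the same; both barriers are in electronic energy in the gas phase.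

Now the barriers themselves, in that order, with the geometry's own level at the head. Keeping the structures of the saddle point and of the minima on both sides as B3LYP-D3(BJ)/def2-SVP gave them, the barrier in electronic energy above the minimum at the reactant end of the path in the gas phase is 19.4 kcal/mol at B3LYP-D3(BJ)/def2-SVP, 17.6 kcal/mol at B3LYP/6-31G(d), 19.5 kcal/mol at B3LYP-D3(BJ)/def2-TZVP, 21.6 kcal/mol at M06-2X/6-311+G(d,p), 20.2 kcal/mol at M06-2X/6-31G(d) and 19.7 kcal/mol at PBE0-D3(BJ)/def2-SVP.

The second question remains: the reaction energy, in the same order of levels. I start from home, where the ring closure comes with a reaction energy that comes to -1.0 kcal/mol between the minima at the two ends of the path, in electronic energy at B3LYP-D3(BJ)/def2-SVP in the gas phase. The next entry I write down is a reaction energy that comes to -3.1 kcal/mol between the minima at the two ends of the path, in electronic energy at B3LYP/6-31G(d)//B3LYP-D3(BJ)/def2-SVP in the gas phase. Then I note a reaction energy that comes to -0.4 kcal/mol between the minima at the two ends of the path, in electronic energy at B3LYP-D3(BJ)/def2-TZVP//B3LYP-D3(BJ)/def2-SVP in the gas phase. The next name brings a reaction energy that comes to -4.7 kcal/mol between the minima at the two ends of the path, in electronic energy at M06-2X/6-311+G(d,p)//B3LYP-D3(BJ)/def2-SVP in the gas phase. Its second basis set brings a reaction energy that comes to -7.3 kcal/mol between the minima at the two ends of the path, in electronic energy at M06-2X/6-31G(d)//B3LYP-D3(BJ)/def2-SVP in the gas phase. My list closes with a reaction energy that comes to -5.3 kcal/mol between the minima at the two ends of the path, in electronic energy at PBE0-D3(BJ)/def2-SVP//B3LYP-D3(BJ)/def2-SVP in the gas phase.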